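On seeing `c1cc2c(c[cH:2][cH:5][c:8]2N(C)C)c(S(=O)(N/N=C/c2c3c(cc(cc3)Br)[nH]c2)=O)c1.[CH3:3]>>[CH3:3][C@H:5]1[C:8](=c2c(=C[CH:2]1)c(S(N/N=C/c1c[nH]c3cc(Br)ccc13)(=O)=O)ccc2)N(C)C`, the forecaster thought that the sulfonyl hydrazone and bromoindole parts would act as spectators. It thought the sulfonyl group should change the electron demand of the ring only slightly.

The change drawn is an addition of a small carbon radical to a carbon of a six-membered aromatic ring.

Now read the drawing with me. Which atoms matter? The carbon of the methyl radical is C3, and the ring carbon it joins is C5. C5 is bonded to C2, which carries a hydrogen, and to C8, which carries the dimethylamino group. C5-C3 is the one bond that forms, and no bond breaks. In the product, C5-C2 falls to a single bond, and C8-C5 falls to a single bond too.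

What would you say about the barrier, with only these structures in front of you? The forecaster pictured a reactive methyl radical that was nearly neutral in polarity. It expected an exothermic addition with an early transition state. The forecaster reasoned that a core of two fused rings should lose less stabilisation than a lone ring, since the second ring would stay intact. It expected a well delocalised radical to bring the barrier down further. Attack at a beta position should gain less than attack at an alpha position. The forecaster judged the net effect of the dimethylamino group to be small. It argued that electron donation should bring a small benefit, but that the twist of the group should offset it. Dispersion attraction to the large ring surface should lower the barrier a little as well. An early transition state should leave the forming C5-C3 bond long.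

So what does the calculation say?

The source of the energies and geometries is OrbMol v2, a neural network potential.

Before any energy, note that values are gas-phase electronic energy, measured from the separated molecules.

How high is the climb? In the calculation the step faces a barrier of 5.6 kcal/mol. One starting conformer lies behind the barrier.

The blind guess of 7.5 kcal/mol for the barrier ended up 1.9 kcal/mol too high.

And how do the two sides compare? Here you have a reaction energy of -21.9 kcal/mol, between the separated, relaxed molecules of both sides.

Now look at the ring bonds at C5, each in three pictures: reactant, transition state and product. The calculation yields a C5-C2 distance of 1.41 Å at the reactant end of the path, C5-C2 at 1.43 Å in the transition state and C5-C2 at 1.50 Å in the path's last minimum. Its neighbour in the ring has C8-C5 measuring 1.37 Å at the start of the path, C8-C5 at 1.40 Å at the saddle point and C8-C5 at 1.50 Å at the path's end.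

What about the new bond? The optimised product has C5-C3 of length 1.55 Å at the end of the path, and the saddle point shows C5-C3 at 2.20 Å at the transition state.

The guess of 2.32 Å for C5-C3 was 0.12 Å too long. The potential approximates ωB97M-V/def2-TZVPD. One shift fitted to DFT on steps of this kind raised the energy of the separated reactants by four tenths of a kcal/mol.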